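In `N#C[C:4]1=[C:6](C#N)[C@:7]2(c3cccc(Cl)c3)[CH:1]=[CH:2][C@H:8]1[CH2:11][CH2:10]2>>N#C[c:4]1[c:6](C#N)[c:7](-c2cccc(Cl)c2)[cH:1][cH:2][cH:8]1.[CH2:11]=[CH2:10]` the bonds that have to be broken are C7-C10 and C8-C11, and no bond is made between atoms that were unjoined. As drawn, from left to right, this step is a retro-Diels-Alder loss of an alkene from a bicyclooctadiene to an arene. The reactant has two bridgehead carbons, C7 and C8, linked by three bridges of two carbons each. In one bridge C6-C4 is drawn as a double bond with a cyano group on each of its carbons, C6 being bonded to C7 and C4 to C8. Another bridge is the double bond C2-C1, with one hydrogen on each carbon, C1 being bonded to C7 and C2 to C8. The remaining bridge is saturated: the methylene carbon C10 is bonded to C7, and the methylene carbon C11 to C8. C7 bears a phenyl group with a chlorine at a meta position, and C8 bears one hydrogen. Breaking C7-C10 and C8-C11 releases the saturated bridge as ethene, `[CH2:11]=[CH2:10]`, in which C11-C10 rises to a double bond. The six-membered ring through C4, C6, C7, C1, C2 and C8 is the arene ring of the product `N#C[c:4]1[cH:8][cH:2][cH:1][c:7](-c2cccc(Cl)c2)[c:6]1C#N`. There C7 has three carbon neighbours, namely C6, C1 and the chlorophenyl carbon, and C8 has two, C4 and C2, besides its hydrogen. The structures are the gas-phase ones throughout, and a solvent model is laid on them in single-point calculations; barriers are heights above the reactant at its lowest located minimum; the barriers told here are electronic energies, all at B3LYP-D3(BJ)/def2-SVP. From the gas phase to a conductor-like polarizable continuum model of acetonitrile this step's barrier goes from 28.4 kcal/mol to 27.5 kcal/mol: the change of medium shifts the barrier by -0.9 kcal/mol. Among the steps counted for the class, 158 in all, the same change of medium shifts the barrier by -0.7 kcal/mol in the median, and by -1.2 kcal/mol to -0.1 kcal/mol in eight of ten; this step belongs to those counted and lies within that span. For a further step that belongs to this class, take 0.7 kcal/mol off the value in the gas phase, and the result estimates that step's barrier in the conductor-like model of acetonitrile, plus or minus 0.6 kcal/mol, the span's greatest distance from the median; that margin is on the change of medium alone; with 0.6 kcal/mol of margin on 0.7 kcal/mol, eight cases of ten share the sign of the shift, while its size runs from -1.2 kcal/mol to -0.1 kcal/mol. On the present step 28.4 kcal/mol less 0.7 kcal/mol comes out at 27.7 kcal/mol; the calculation in the conductor-like model of acetonitrile gives 27.5 kcal/mol, so that 0.2 kcal/mol lies between the two, inside the margin; had nothing been taken off, 0.9 kcal/mol would lie between the two.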